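Which groups sit on or next to the reacting atoms in `C/[N+:7]([O-:5])=[CH:4]/c1ccc(Cl)cc1.[CH2:9]=[CH2:8]>>C[N:7]1[O:5][CH2:8][CH2:9][C@@H:4]1c1ccc(Cl)cc1`? As drawn, from left to right, this step is a 1,3-dipolar cycloaddition of a nitrone to an alkene.

The nitrone carries its substituents on the carbon and the nitrogen of the reacting unit. C4 bears one hydrogen and a phenyl ring with chlorine at the para position. N7 bears a methyl group and the formal positive charge, and O5 bears the formal negative charge. C4-N7 is drawn as a double bond.

What does the other partner bring? It is ethene: C8 and C9 are two methylene ends joined by a double bond, with no substituent on either.

Which bonds change between these atoms? Two bonds form: C4-C9 joins the aryl-bearing carbon to one methylene end, and O5-C8 joins the oxygen to the other. C4-N7 drops to a single bond, and C9-C8 drops to a single bond.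

What does the product look like as drawn? It is a neutral molecule with a saturated ring of five atoms, in which N7 and O5 are neighbours. C4 is a stereocentre, drawn with one configuration.

A solvent model enters by single points alone, on the geometries optimised in the gas phase; the barriers told here are electronic energies, all at B3LYP-D3(BJ)/def2-SVP; each barrier stands above the separated molecules. This step's barrier stands at 11.1 kcal/mol in the gas phase and at 13.6 kcal/mol in a conductor-like polarizable continuum model of acetonitrile; that makes a shift of +2.5 kcal/mol. With 489 steps of this class counted, this change of medium moves the barrier by +3.0 kcal/mol in the median; +1.6 kcal/mol to +4.4 kcal/mol covers eight of ten steps; this step belongs to those counted and lies within that span. As for a further step of this class, its barrier in the gas phase plus 3.0 kcal/mol stands for the one in the conductor-like model of acetonitrile, the margin being 1.4 kcal/mol (so far does the span reach from its median); the margin is as wide as the shift scatters in the class and says nothing of a model's accuracy. This step's barrier by the rule is 11.1 kcal/mol plus 3.0 kcal/mol, which is 14.1 kcal/mol, while the conductor-like model of acetonitrile gives 13.6 kcal/mol, and that leaves 0.5 kcal/mol, inside the margin; without the 3.0 kcal/mol of the rule the gap is 2.5 kcal/mol.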